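In `c1cncc([C:5]2=[CH:3][CH2:7]C[CH2:8]2)c1>>c1cncc([C:5]2=[CH:8]C[CH:7]=[CH:3]2)c1.[H][H]`, H8-H7 forms. H8-C8 breaks, and C7-H7 breaks. The step drawn here, read from left to right, is a loss of dihydrogen from a five-membered ring (a 1,4-elimination across the ring). The reactant, `[CH:3]1=[C:5](c2cccnc2)[CH2:8]C[CH2:7]1`, is a cyclopentene with a pyridine ring on one alkene carbon. The five ring atoms of the cyclopentene are C5, C3, C7, C8 and one unlabelled methylene carbon. C5 and C3 carry the double bond of this ring. C5 bears the pyridine ring and no hydrogen, and the point of attachment on the pyridine lies one ring carbon away from the nitrogen. C3 bears one hydrogen. C7 and C8 are both methylene carbons: C7 is bonded to C3, C8 is bonded to C5, and the unlabelled methylene carbon bridges C7 and C8. H7 is one of the two hydrogens on C7, and H8 is one of the two on C8. The two departing hydrogens therefore start on different carbons, and in the reactant H8 and H7 share no bond. Every species in the reaction is neutral, and no bond of the pyridine ring or of the unlabelled methylene carbon is among those that change. H8 and H7 leave as dihydrogen, `[H][H]`. The organic product, `[CH:7]1=[CH:3][C:5](c2cccnc2)=[CH:8]C1`, is a cyclopentadiene: in the same step C8-C5 rises to a double bond, C3-C7 rises to a double bond, and C5-C3 drops to a single bond. C7 and C8 now each bear one hydrogen. B3LYP-D3(BJ)/def2-SVP, gas phase, for energies, geometries and harmonic frequencies alike; in this class one molecule passes through the saddle point, and both barriers count from the reactant at its lowest located minimum. Vibrations keep half a quantum each even at absolute zero: the zero-point energy; its change on the way to the saddle point goes into the barrier. The barrier goes from 61.2 kcal/mol in electronic energy to 56.1 kcal/mol with zero-point energy: by -5.1 kcal/mol. 159 reactions counted for the class: a median correction of -4.6 kcal/mol, four in five between -5.1 kcal/mol and -4.5 kcal/mol. For a further reaction of the class: its electronic barrier less 4.6 kcal/mol, margin 0.5 kcal/mol: enough in at least four of five counted reactions. For this reaction the median correction gives 56.6 kcal/mol, the computed barrier 56.1 kcal/mol: a gap of 0.5 kcal/mol, inside the margin.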